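The step in front of me is `CC(C)/[CH:5]=[S+:1]/[O-:4].FC(F)(F)[C:7]#[CH:8]>>CC(C)[C@H:5]1[S:1][O:4][C:7](C(F)(F)F)=[CH:8]1`. In the left-hand molecule, C5 carries one hydrogen and an isopropyl group and is double-bonded to S1. S1 bears the positive charge and holds O4, which bears the negative charge. In the alkyne, C7 carries the trifluoromethyl group and C8 carries only its hydrogen. The step drawn here, read from left to right, is a 1,3-dipolar cycloaddition of a sulfine (a thiocarbonyl oxide) to an alkyne. Reading across to the product, C5 is now bonded to C8 and O4 to C7, so a five-membered ring of S1, O4, C7, C8 and C5 closes. The new bonds are C5-C8 and O4-C7. C5-S1 drops to a single bond and C8-C7 drops to a double bond.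

The saddle point of this step and the minima on both sides were optimised at B3LYP-D3(BJ)/def2-SVP, and every other level here is a single point on those structures. When I read a barrier, I ask for the name of its level. How high is this one, and how far does the number differ from level to level? What happens to the reaction energy across the same levels? Unless something else is named, an energy here is an electronic energy at B3LYP-D3(BJ)/def2-SVP in the gas phase, and a barrier is counted from the separated molecules.

Take away the dispersion term and swap the basis set, and then in electronic energy in the gas phase, the change from B3LYP-D3(BJ)/def2-SVP to B3LYP/6-31G(d)//B3LYP-D3(BJ)/def2-SVP raises the barrier, counted from the separated molecules, by 7.3 kcal/mol. With the basis set left as it was, at B3LYP-D3(BJ)/def2-SVP, in electronic energy, the D3(BJ) dispersion term lowers the barrier, counted from the separated molecules, by 7.1 kcal/mol. Keep the dispersion term and change the basis set alone, and then in electronic energy in the gas phase, the change from B3LYP-D3(BJ)/def2-SVP to B3LYP-D3(BJ)/def2-TZVP//B3LYP-D3(BJ)/def2-SVP raises the barrier, counted from the separated molecules, by 8.1 kcal/mol. Now bring in a different functional with a different basis set: in electronic energy in the gas phase, the change from B3LYP-D3(BJ)/def2-SVP to M06-2X/6-311+G(d,p)//B3LYP-D3(BJ)/def2-SVP raises the barrier, counted from the separated molecules, by 4.7 kcal/mol. For the last functional here, in electronic energy in the gas phase, the change from B3LYP-D3(BJ)/def2-SVP to ωB97M-V/def2-TZVP//B3LYP-D3(BJ)/def2-SVP raises the barrier, counted from the separated molecules, by 9.9 kcal/mol.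

Those are the steps away from the geometry's own level. What are the barriers themselves? Keeping the structures of the saddle point and of the minima on both sides as B3LYP-D3(BJ)/def2-SVP gave them, the barrier in electronic energy above the separated molecules in the gas phase is 9.2 kcal/mol at B3LYP-D3(BJ)/def2-SVP, 16.6 kcal/mol at B3LYP/6-31G(d), 16.4 kcal/mol at B3LYP/def2-SVP, 17.3 kcal/mol at B3LYP-D3(BJ)/def2-TZVP, 13.9 kcal/mol at M06-2X/6-311+G(d,p) and 19.2 kcal/mol at ωB97M-V/def2-TZVP.

Now the reaction energies, in the same order of levels. The step has a reaction energy in electronic energy between the separate, relaxed molecules of the two sides at B3LYP-D3(BJ)/def2-SVP in the gas phase that comes to -70.5 kcal/mol. Next in line comes a reaction energy in electronic energy between the separate, relaxed molecules of the two sides at B3LYP/6-31G(d)//B3LYP-D3(BJ)/def2-SVP in the gas phase that comes to -60.9 kcal/mol, and then a reaction energy in electronic energy between the separate, relaxed molecules of the two sides at B3LYP/def2-SVP//B3LYP-D3(BJ)/def2-SVP in the gas phase that comes to -63.1 kcal/mol. After that comes a reaction energy in electronic energy between the separate, relaxed molecules of the two sides at B3LYP-D3(BJ)/def2-TZVP//B3LYP-D3(BJ)/def2-SVP in the gas phase that comes to -50.7 kcal/mol. For the two other functionals, the calculation has a reaction energy in electronic energy between the separate, relaxed molecules of the two sides at M06-2X/6-311+G(d,p)//B3LYP-D3(BJ)/def2-SVP in the gas phase that comes to -67.9 kcal/mol and a reaction energy in electronic energy between the separate, relaxed molecules of the two sides at ωB97M-V/def2-TZVP//B3LYP-D3(BJ)/def2-SVP in the gas phase that comes to -57.6 kcal/mol.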